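Here is our step for today: `C/[CH:5]=[CH:1]/[CH2:4][O:8]/[CH:7]=[CH:9]\c1cccc(C#N)c1>>C[C@@H:5]([CH:1]=[CH2:4])[C@@H:9](c1cccc(C#N)c1)[CH:7]=[O:8]`. The forecaster's first thought on seeing it was that C5, C1, C4, O8, C7 and C9 would close one cyclic array and shift their bonds in a single concerted move. As drawn, from left to right, this step is a Claisen-type [3,3]-sigmatropic rearrangement of an allyl vinyl or allyl aryl ether, sulfide or amine.

Read the bonds off the drawing with me. C9-C5 forms and O8-C4 breaks. C7-O8 rises to a double bond, and C4-C1 rises to a double bond. C9-C7 drops to a single bond, and C1-C5 drops to a single bond. Where do the substituents stand? A methyl group sits on C5, and an aryl ring bearing a cyano group sits on C9.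

What should those groups do to the climb? The forecaster reasoned that the methyl and the aryl ring would impede the approach of C5 to C9. It reasoned that the aryl ring would lose its conjugation with the neighbouring double bond as C9 goes toward tetrahedral, and that this would make the vinyl side reluctant. It judged that the cyano group should soften this mildly. The forecaster expected the boat to cost extra energy because the two double bonds would be eclipsed. It concluded that the barrier should lie above that of a chair path.

And the geometry? The forecaster pictured O8-C4 as stretched and clearly broken in part. It expected C9-C5 to be still long at the saddle point, and a bit longer than in a chair. It concluded that the transition state would sit roughly midway along the path.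

Now you can turn to the calculation. One convention before we go on: unless the sentence names something else, read every energy as free energy (harmonic, 1 atm) at ωB97M-V/def2-TZVP on geometries from B3LYP-D3(BJ)/def2-SVP in the gas phase and every barrier as measured from the reactant at its lowest located minimum.

So how high is the climb? It comes out as a 34.7 kcal/mol barrier in free energy (harmonic, 1 atm) above the reactant at its lowest located minimum at ωB97M-V/def2-TZVP//B3LYP-D3(BJ)/def2-SVP in the gas phase. The blind forecast of 34.0 kcal/mol for the barrier in free energy (harmonic, 1 atm) above the reactant at its lowest located minimum at ωB97M-V/def2-TZVP//B3LYP-D3(BJ)/def2-SVP in the gas phase came out 0.7 kcal/mol too low, which counts as a hit.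

What does the whole step yield? The calculation puts the balance at a reaction energy of -11.7 kcal/mol in free energy (harmonic, 1 atm) between the reactant and the product, each at its lowest located minimum at ωB97M-V/def2-TZVP//B3LYP-D3(BJ)/def2-SVP in the gas phase.

Now take the bond that breaks. The drawn ether starts with an O8-C4 distance of 1.43 Å at the reactant end of the path, and the optimised saddle structure, the transition state, has an O8-C4 distance of 2.15 Å at the transition state. The forecast of 1.92 Å for O8-C4 came out 0.23 Å too short.

What about the bond that forms? The path finishes with a C9-C5 distance of 1.56 Å at the product end of the path, and the transition state stands at a C9-C5 distance of 2.58 Å at the transition state. The forecast of 2.32 Å for C9-C5 came out 0.26 Å too short.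

How far has each bond come? For that question you need two definitions: charges are IAO charges and bond orders are Wiberg bond orders in the IAO basis, at B3LYP-D3(BJ)/def2-SVP. Look at the two atoms of the breaking bond. The reactant carries a charge of -0.33 e on O8 at the reactant end of the path and a charge of -0.04 e on C4. The transition state carries a charge of -0.45 e on O8 at the transition state and a charge of -0.14 e on C4.

The two bonds that are made and broken show a C9-C5 bond order of 0.22 and an O8-C4 bond order of 0.27. C9-C5 stands at 23% of its change in bond order, and O8-C4 stands at 71% of its change in bond order. That pair gives a synchronicity of 0.49 at the transition state. Which of them moves sooner? Along the path O8-C4 changes before C9-C5, and the path runs in one stage. On average the two forming and breaking bonds stand at 47% of their change in bond order at the transition state. The blind forecast that the transition state would be central holds: the transition state is central. This step's numbers are for its boat transition state, which lies above the chair.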